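Notes on one silicon transfer, the reaction as drawn: `C/[C:3](=[CH:6]/[CH:7]=[N:4]/C1CC1)[O:5][SiH:1](C)C>>C[C:3](/[CH:6]=[CH:7]\[N:4](C1CC1)[SiH:1](C)C)=[O:5]`.

Start with what sits where. Si1 carries one hydrogen and two methyl groups and, on the left of the arrow, is bonded to O5. O5 is bonded to C3, and C3 also carries a methyl group and a double bond to C6. C6 and C7 each carry one hydrogen and are joined by a single bond. C7 is double-bonded to N4, and N4 bears the cyclopropyl group. So the left side reads as one chain, O5, C3, C6, C7, N4, with single and double bonds alternating along it, silicon at the oxygen end and the cyclopropyl group on the nitrogen at the other end.

Now the right side of the arrow. Si1 sits on N4 with its hydrogen and both methyl groups, and N4 has three single bonds: to Si1, to C7 and to the cyclopropyl group. O5 has lost silicon and is a carbonyl oxygen on C3. C6 and C7 are now the double-bonded pair.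

What has to happen to get from one side to the other? Silicon has to leave O5 and arrive at N4, so N4-Si1 forms and O5-Si1 breaks, and these are the only bonds that form or break. Both double bonds of the chain shift one position toward the oxygen end. Nothing joins or leaves the molecule, so this is an isomerisation, with one group travelling along its own chain. Neither side has a formal charge.

No structure was relaxed in a solvent: each number there rests on single points at the gas-phase geometries and is set against the gas phase; energies are electronic, at B3LYP-D3(BJ)/def2-SVP, the barrier counted from the minimum at the reactant end of the path; 0.5 kcal/mol or less counts as about the same.

For this transfer the calculation finds a barrier of 2.6 kcal/mol in the gas phase.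

The methyl group on C3 is carried through unchanged, as drawn.

In the conductor-like model acetonitrile lowers the barrier by 1.4 kcal/mol and toluene lowers it by 0.8 kcal/mol.

The cyclopropyl group stays on N4 on both sides of the arrow.

In SMD acetonitrile lowers the barrier by 1.5 kcal/mol and toluene lowers it by 0.7 kcal/mol.

The conductor-like model and SMD lie within 0.5 kcal/mol of each other in the barrier, for each solvent.

The charges are IAO charges.

The labelled atoms are Si1, N4, O5, C3, C6 and C7 as drawn: N4-Si1 forms, O5-Si1 breaks, C7-C6 rises to a double bond, C3-O5 rises to a double bond, N4-C7 drops to a single bond and C6-C3 drops to a single bond.

Signs aside, the labelled atoms bear about as much charge at the transition state as at the reactant end of the path.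

Of every 100 steps computed alike whose labelled atoms bear about as much charge, signs aside, at the transition state, acetonitrile in the conductor-like model lowers the barrier in 51, leaves it about the same in 33 and raises it in 16: this step is one of the 51 with the lower barrier; in SMD acetonitrile lowers this step's barrier.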